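Bonds to make and break, read off `C[C:2](=O)[CH2:4]/[C:5](C)=[N:1]/O>>C[C:2](=O)[C:5]1(C)[N:1](O)[CH2:4]1`: C2-C5 forms, C4-N1 forms, C4-C2 breaks and C5-N1 drops to a single bond. A carbon-carbon bond forms, a carbon-nitrogen bond forms, a carbon-carbon bond breaks and a carbon-nitrogen double bond becomes a single bond: this pattern the step shares with the other members of its class, steps that start from one molecule, all from a public data set, all recomputed at one level. The sorting looks at the changing bonds and at which of them share an atom, at nothing beyond in the molecule; the members hold up to 10 non-hydrogen atoms.

The reactant is a single open chain of five carbons holding a ketone and an oxime. C2 is the ketone carbon, with its oxygen and a methyl group. C4 is the methylene carbon between C2 and C5. C5 is the oxime carbon: it carries the other methyl group and a double bond to N1, and N1 carries the hydroxyl group.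

The ketone carbon C2 trades the methylene carbon C4 for the oxime carbon C5 as its partner. At the saddle point the reacting atoms C2, C4, C5 and N1 form a ring of four atoms.

New in the product is a three-membered aziridine ring of C4, C5 and N1. C5 now bears the methyl group and the acetyl group, and N1 bears the hydroxyl group.

The two barriers told here count from the minimum at the reactant end of the path; in this class one molecule passes through the saddle point; all at B3LYP-D3(BJ)/def2-SVP in the gas phase, the geometries and harmonic frequencies too. Zero-point energy is what a molecule's vibrations keep at absolute zero; a barrier takes in its change from starting point to saddle point. In electronic energy the barrier is 98.5 kcal/mol, with zero-point energy 96.5 kcal/mol: this step's correction comes to -2.0 kcal/mol. Among 99 steps of this class the correction runs from -3.3 kcal/mol to -1.5 kcal/mol in four cases of five, with -2.4 kcal/mol as its median; the step told here lies inside that range. For a further step of the class: its electronic barrier less 2.4 kcal/mol, margin 0.9 kcal/mol: enough in at least four of five counted steps. Here: 96.1 kcal/mol with the median correction, 96.5 kcal/mol by the calculation: 0.4 kcal/mol apart, inside the margin.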